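`COC(=O)c1ccc([C:9]2=[C:3](F)[C:6](=[O:2])[C:8](=[O:10])[O:4]2)cc1`

Note to self, groups first. Fluorine sits on C3. C9 carries a benzene ring, and that ring has a methyl ester at the para position. C6 carries O2 as a carbonyl oxygen, C8 carries O10 the same way, and C6 and C8 are bonded directly to each other.

The step as drawn: `COC(=O)c1ccc([C:9]2=[C:3](F)[C:6](=[O:2])[C:8](=[O:10])[O:4]2)cc1>>COC(=O)c1ccc([C:9]([C:3](F)=[C:6]=[O:2])=[O:4])cc1.[C-:8]#[O+:10]`.

The step drawn here, read from left to right, is a loss of carbon monoxide from a furan-2,3-dione to an alpha-oxoketene.

Left side: one molecule, built on a five-membered ring of four carbons and one oxygen. Inside that ring, C3 and C9 share the double bond, and O4 links C9 to C8. C8 is the carbonyl carbon of a cyclic ester, and C6 is a ketone carbon.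

Right side: two molecules. One is the open-chain ketene. In it, C9 is a ketone carbon with O4 as its carbonyl oxygen, bonded to the aryl group and to C3. C3 bears the fluorine and starts the cumulated chain through C6 to O2. The other molecule is carbon monoxide, made of C8 and O10 alone, with C8 carrying the formal negative charge and O10 the formal positive one.

Two bonds break: O4-C8 and C8-C6. No atom pair that is apart on the left is bonded on the right. O4-C9 rises to a double bond, C6-C3 rises to a double bond, and C3-C9 drops to a single bond. C8-O10 is drawn double on the left and triple on the right.

By reaction energy is meant the difference between the separate, relaxed molecules of the two sides; all energies are electronic energies in the gas phase; the geometries come from B3LYP-D3(BJ)/def2-SVP and stay the same at both levels.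

The reaction energy of this step is 28.3 kcal/mol at B3LYP/def2-SVP, 31.4 kcal/mol at B3LYP-D3(BJ)/def2-SVP, a shift of +3.1 kcal/mol.

Within the class, over 350 counted steps, the shift has its median at +3.0 kcal/mol; +2.6 kcal/mol to +3.2 kcal/mol holds eight of ten; among those counted, this step lies inside that span.

Given a further step of the class, its reaction energy at B3LYP/def2-SVP plus 3.0 kcal/mol stands for the one at B3LYP-D3(BJ)/def2-SVP, give or take 0.4 kcal/mol, as far as that span reaches from the median; it is the shift's spread that the margin measures: how near either level comes to the true value is another matter.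

On this step: 28.3 kcal/mol plus 3.0 kcal/mol gives 31.3 kcal/mol; the value computed at B3LYP-D3(BJ)/def2-SVP is 31.4 kcal/mol, 0.1 kcal/mol away, inside the margin. On the same geometries the more reliable ωB97M-V/def2-TZVP gives this step a reaction energy of +23.4 kcal/mol.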